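The 4-acetylphenyl member: `CC(=O)c1ccc([CH2:1][CH2:6][S@:7](C)=[O:8])cc1>>CC(=O)c1ccc([CH:1]=[CH2:6])cc1.C[S:7][OH:8]`. The formyl member: `C[S@@:7](=[O:8])[CH2:6][CH2:1]C=O>>C[S:7][OH:8].O=C[CH:1]=[CH2:6]`. The two reactions shown share their class: either one, taken from left to right as drawn, is a sulfoxide syn elimination.

The single change between the two structures is the group on C1: the 4-acetylphenyl member carries a 4-acetylphenyl group there, the formyl member a formyl group. The left-hand side of each reaction holds one molecule, a sulfoxide. In it, C1 bears H1 and is bonded to the methylene carbon C6, and C6 is bonded to S7, which bears a methyl group and O8. The right-hand side of each reaction holds two molecules. One is an alkene with C1 and C6 as its double-bonded carbons. In the other, a methyl group stands on S7, S7 is bonded to O8, and O8 is bonded to the former H1. In both members H1-O8 is a new bond, C1-C6 rises to a double bond and S7-O8 drops to a single bond, while H1-C1 and C6-S7 break. The varied group sits on C1 on both sides, on an atom whose bonds change. In the formyl member the carbonyl carbon is bonded directly to C1. In the 4-acetylphenyl member a ring carbon is bonded directly to C1, and the acetyl group stands para to that ring carbon, further off from the atoms whose bonds change.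

For both members the reaction energy is taken between the separate, relaxed molecules of the two sides, right-hand side less left-hand side; at neither level is a structure relaxed again: reactants and products stand as optimised at B3LYP-D3(BJ)/def2-SVP; only the level changes; the reaction energies stay electronic and in the gas phase; a difference of 1.0 kcal/mol or less is too close to call; above that, the lower reaction energy is the more negative or less positive one. At B3LYP/def2-SVP the 4-acetylphenyl member shows a reaction energy of 3.8 kcal/mol, the formyl member one of 5.3 kcal/mol: the 4-acetylphenyl member is lower in reaction energy by 1.5 kcal/mol. The 4-acetylphenyl member's reaction energy at B3LYP-D3(BJ)/def2-SVP amounts to 10.9 kcal/mol, the formyl member's to 11.4 kcal/mol; with a difference of 0.5 kcal/mol no lower member is named. On paper, the formyl member's reaction forwards and the 4-acetylphenyl member's backwards add up to an exchange, whose energy is the formyl member's reaction energy less the 4-acetylphenyl member's. The step from B3LYP/def2-SVP to B3LYP-D3(BJ)/def2-SVP changes the reaction energy of the 4-acetylphenyl member by +7.1 kcal/mol and that of the formyl member by +6.1 kcal/mol; the difference between the two changes by 1.0 kcal/mol, from +1.5 kcal/mol to +0.5 kcal/mol. Within the class (80 counted pairs from 76 reactions), one reaction energy shifts by 7.2 kcal/mol and a pair's difference by 0.8 kcal/mol (median sizes); in eight pairs out of ten the difference changes by 1.4 kcal/mol at most; a lower member is named at B3LYP/def2-SVP in 58 pairs; at B3LYP-D3(BJ)/def2-SVP that member stays lower in 39, gives way in 1, and the call is too close in 18; this pair was itself counted for the class. On a further pair from this class, the difference at B3LYP/def2-SVP serves as the estimate at B3LYP-D3(BJ)/def2-SVP, to within 1.4 kcal/mol eight times out of ten; the ranking is kept in 39 of 58 ranked pairs; one reaction energy alone shifts by 7.2 kcal/mol in the median, at least double the 0.8 kcal/mol of a difference; whether either level is right in itself, these counts do not say. In this pair the difference changes by 1.0 kcal/mol, within the rule's 1.4 kcal/mol; at B3LYP/def2-SVP the lower reaction energy belongs to the 4-acetylphenyl member; at B3LYP-D3(BJ)/def2-SVP the call is too close.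

How often such an estimate holds was counted on some computed cases of the class; for further cases it may hold less often.

The reaction energies are better taken from ωB97M-V/def2-TZVP, which on the same geometries gives +18.3 kcal/mol for the 4-acetylphenyl member and +17.4 kcal/mol for the formyl member.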